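The reaction `C=C/[CH:7]=[N+:4](/C)[O-:9].C[C:1]#[C:8]Br>>C=C[C@H:7]1[N:4](C)[O:9][C:1](C)=[C:8]1Br` asks for two bonds to be made, C7-C8 and O9-C1. The step drawn here, read from left to right, is a 1,3-dipolar cycloaddition of a nitrone to an alkyne. No bond breaks as drawn: C7-N4 drops to a single bond, and C8-C1 drops to a double bond. The bond between N4 and O9 is drawn single on both sides of the reaction.

In the nitrone, C7 carries one hydrogen and a vinyl group and is joined by a double bond to N4. N4 carries a methyl group and a formal positive charge, and its third neighbour is O9, which carries a formal negative charge. C7, N4 and O9 thus make a chain of three atoms, and the two new bonds start from its two ends, C7 and O9. In the alkyne, a triple bond joins C1 and C8; C1 carries a methyl group and C8 carries a bromine atom. The pairing of the ends is fixed by the drawing: C7 bonds to the bromine-bearing C8, and O9 bonds to the methyl-bearing C1. The vinyl group keeps its carbon-carbon double bond on both sides of the reaction.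

The product has a new five-membered ring, closed through C7-C8 and O9-C1. In it C7 is a stereocentre, drawn as one configuration, that bears its hydrogen and vinyl group; the ring's double bond joins C1 and C8, and N4 and O9 carry no formal charge.

Geometries from B3LYP-D3(BJ)/def2-SVP; on them electronic energies in the gas phase, barriers from the separated molecules. +4.3 kcal/mol: by so much this step's barrier moves from B3LYP-D3(BJ)/def2-SVP, 9.4 kcal/mol, to B3LYP-D3(BJ)/def2-TZVP, 13.7 kcal/mol. For that change the class's median is +4.6 kcal/mol over 194 steps computed alike; eight of ten lie between +3.8 kcal/mol and +5.4 kcal/mol; this step lies inside that span. In eight of ten or more of these steps the class's median, added to the barrier at B3LYP-D3(BJ)/def2-SVP, gave the barrier at B3LYP-D3(BJ)/def2-TZVP to within 0.8 kcal/mol: on a next step of the class computed alike allow for that much. For this step too the sum came within the allowance: 14.0 kcal/mol, 0.3 kcal/mol from its barrier at B3LYP-D3(BJ)/def2-TZVP; with nothing added the two barriers lie 4.3 kcal/mol apart; this step is one of the 194 steps counted.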